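The groups at the reacting atoms can be read off the reaction `O=[N+]([O-])c1cccc([C@@H:6]2[CH:5]=[CH:7][CH2:2][C:3](=O)[O:1]2)c1>>O=[C:3]=[O:1].O=[N+]([O-])c1cccc(/[CH:6]=[CH:5]/[CH:7]=[CH2:2])c1`. C6 bears one hydrogen and an aryl group, a phenyl ring with a nitro group meta to the point of attachment; it is the one stereocentre of the reactant, and O1 and C5 are its ring neighbours. C5 and C7 each bear one hydrogen and are joined by the ring double bond, so C5 stands next to the aryl-bearing carbon. C2 is a methylene group that links C7 to C3. C3 is the carbonyl carbon of the ester group: it bears the exocyclic oxygen and is bonded to O1, the ring oxygen. The nitro group stands on the aryl ring and on none of the reacting atoms. The ring of the reactant has six members, five carbons and one oxygen, and the ester group belongs to it. The step drawn here, read from left to right, is a retro-hetero-Diels-Alder loss of carbon dioxide from a 3,6-dihydro-2-pyranone to a diene. Two bonds of the ring break in this step: C2-C3, between the methylene carbon and the carbonyl carbon, and C6-O1, between the aryl-bearing carbon and the ester oxygen. The ring opens at these two places, so two fragments result. The fragment made of O1, C3 and the exocyclic oxygen is carbon dioxide: O1-C3 rises to a double bond, and C3 then has two double bonds to oxygen. The other fragment is the open chain of C6, C5, C7 and C2. In it, C5-C6 rises to a double bond, C2-C7 rises to a double bond, and C7-C5 drops to a single bond. The ring double bond of the reactant thus becomes the middle single bond of the diene. The diene carries the aryl group on C6, its other end C2 is a terminal methylene group, and C5-C6 is drawn with the E geometry. The stereocentre at C6 is gone in the product. No hydrogen changes its atom in the step, and the aryl group and its nitro group come through unchanged. Counted from the minimum at the reactant end of the path, the energies are electronic, at B3LYP-D3(BJ)/def2-SVP in the gas phase; how far a bond has come is measured by the share made of its change in Wiberg bond order from end to end of the path. 32.6 kcal/mol up to the saddle point, -5.2 kcal/mol from end to end of the path. The saddle point in numbers: C2-C3 1.74 Å (bond order 0.65) and C6-O1 2.20 Å (bond order 0.26). At the saddle point the two breaking bonds have come 52% of their way on the mean; its class, 409 steps computed alike, has a median of 53%, with eight of ten from 50% to 56%: this step lies inside that span. Halved at the median of their reaction energies, -0.4 kcal/mol, these steps show a median of 53% at the saddle points of the half with the lower reaction energies and of 54% in the other half: within a point of each other: in this class the two halves do not part; this step is of the half with the lower reaction energies. Three classes, computed alike and ordered by their median reaction energies, each with that median and, behind it, the median of how far the bonds have come at its saddle points: a 1,3-dipolar cycloaddition of a nitrile imine to an alkene, 273 steps: -56.0 kcal/mol, 23%; a [2+2] cycloaddition of two ketenes to a 4-alkylidene beta-lactone (the diketene type), 251 steps: -30.8 kcal/mol, 33%; this step's class, 409 steps: -0.4 kcal/mol, 53%. In 0 of every 100 steps of this step's class the bond that stands in C2-C3's place is further along at the saddle point than the one in C6-O1's, in 100 the other way round; in 0 the two are level or no call can be made; in this step C6-O1 is the further along. On a next step of this step's class allow for 3 points to either side of the class's median: eight of ten or more of its steps lie within that.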